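What is the barrier of the step `C/[CH:3]=[CH:5]\Br.N#Cc1cccc([C:6](=[O:10])[O:1][OH:4])c1>>C[C@@H:3]1[C@H:5](Br)[O:4]1.N#Cc1cccc([C:6]([OH:10])=[O:1])c1`, and how does its value depend on the kind of energy, the level and the medium?

C3 carries a methyl group, C5 carries a bromine atom, and a double bond joins the two carbons. On the other partner, O4 carries H4 and is bonded to O1. O1 sits on C6, whose second oxygen is the carbonyl oxygen O10, and C6 stands on a benzene ring that bears a cyano group meta to it. As drawn, C3-O4, C5-O4 and H4-O10 form, and O4-O1 and O4-H4 break. The step drawn here, read from left to right, is an epoxidation of an alkene by a peracid (the Prilezhaev reaction).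

The forecaster reasoned that the weakly donating methyl group on C3 would help the oxygen transfer. The bromine on C5 should make the double bond less nucleophilic and raise the barrier. The forecaster argued that the cyano group would make the peroxide oxygen more electrophilic and partly offset the bromine. The forecaster reasoned that the alkene pi bond and the weak oxygen-oxygen bond would give way to two strong carbon-oxygen bonds and a strong oxygen-hydrogen bond. The forecaster concluded that the step would be strongly exothermic despite the three-membered ring.

Now for the energies. Here the level is ωB97M-V/def2-TZVP//B3LYP-D3(BJ)/def2-SVP in the gas phase, energies are told in electronic energy and a barrier is measured from the separated molecules, save where something else is named. The calculation finds a barrier of 23.5 kcal/mol above the separated molecules, in electronic energy at ωB97M-V/def2-TZVP//B3LYP-D3(BJ)/def2-SVP in the gas phase. The blind forecast of 18.5 kcal/mol for the barrier in electronic energy above the separated molecules at ωB97M-V/def2-TZVP//B3LYP-D3(BJ)/def2-SVP in the gas phase lies 5.0 kcal/mol under the calculated value.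

The kinds of energy come in turn. Next comes a barrier of 23.3 kcal/mol above the separated molecules, in electronic energy with zero-point energy at ωB97M-V/def2-TZVP//B3LYP-D3(BJ)/def2-SVP in the gas phase. The enthalpy of activation is the enthalpy difference between the saddle point and the separated molecules. The same saddle point then shows a barrier of 23.3 kcal/mol above the separated molecules, in enthalpy at ωB97M-V/def2-TZVP//B3LYP-D3(BJ)/def2-SVP in the gas phase. Free energy enters with a barrier of 34.6 kcal/mol above the separated molecules, in free energy (harmonic, 1 atm) at ωB97M-V/def2-TZVP//B3LYP-D3(BJ)/def2-SVP in the gas phase. The low-mode treatment arrives at a barrier of 36.4 kcal/mol above the separated molecules, in free energy (low modes after Grimme, 1 atm) at ωB97M-V/def2-TZVP//B3LYP-D3(BJ)/def2-SVP in the gas phase. Its partner in the other standard state is a barrier of 34.5 kcal/mol above the separated molecules, in free energy (low modes after Grimme, 1 M) at ωB97M-V/def2-TZVP//B3LYP-D3(BJ)/def2-SVP in the gas phase.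

The geometries can also be carried to other levels. Level after level on the same structures (the saddle point and the minima on both sides, from B3LYP-D3(BJ)/def2-SVP), the barrier in electronic energy above the separated molecules in the gas phase reads 12.5 kcal/mol at B3LYP-D3(BJ)/def2-SVP, 11.3 kcal/mol at B3LYP-D3(BJ)/6-31G(d), 13.6 kcal/mol at B3LYP-D3(BJ)/def2-TZVP, 16.0 kcal/mol at PBE0-D3(BJ)/def2-SVP and 23.5 kcal/mol at ωB97M-V/def2-TZVP.

The medium comes last. At B3LYP-D3(BJ)/def2-SVP, in electronic energy, a conductor-like polarizable continuum model of acetonitrile in place of the gas phase lowers the barrier, counted from the separated molecules, by 1.7 kcal/mol. For the other solvent, at B3LYP-D3(BJ)/def2-SVP, in electronic energy, a conductor-like polarizable continuum model of toluene in place of the gas phase moves the barrier, counted from the separated molecules, by 0.8 kcal/mol: the two values count as about the same.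

Where the step leads remains. The blind forecast of -50.0 kcal/mol for the reaction energy in electronic energy between the separate, relaxed molecules of the two sides at ωB97M-V/def2-TZVP//B3LYP-D3(BJ)/def2-SVP in the gas phase lies 2.0 kcal/mol over the calculated value and counts as a hit. The separated molecules give a -52.0 kcal/mol reaction energy between the separate, relaxed molecules of the two sides, in electronic energy at ωB97M-V/def2-TZVP//B3LYP-D3(BJ)/def2-SVP in the gas phase. The path has a -59.0 kcal/mol reaction energy between the minima at the two ends of the path, in electronic energy at ωB97M-V/def2-TZVP//B3LYP-D3(BJ)/def2-SVP in the gas phase.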